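On the left of `COC(=O)[N:5]=[N+:6]=[N-:1].CC(C)/[CH:9]=[CH:7]/C>>COC(=O)[N:5]1[N:6]=[N:1][C@H:7](C)[C@H:9]1C(C)C`, N5 carries the methoxycarbonyl group, N6 holds the formal positive charge and N1, at the end of the nitrogen chain, the formal negative charge; in the alkene, C9 bears an isopropyl group and C7 a methyl group, and each of the two carbons keeps one hydrogen. On the right, N5-C9 and N1-C7 are new bonds, and they close a five-membered ring of N5, N6, N1, C7 and C9. C9-C7 drops to a single bond, N5-N6 drops to a single bond as well, and the two formal charges are gone. The step drawn here, read from left to right, is a 1,3-dipolar cycloaddition of an azide to an alkene.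

At the saddle point the reacting atoms form a ring of five atoms. This saddle point and the minima on both sides were optimised at B3LYP-D3(BJ)/def2-SVP in the gas phase, and every other level here is a single point on those geometries. How high is the barrier, what is the reaction energy, and what number does each level give for them? What follows is electronic energy at B3LYP-D3(BJ)/def2-SVP in the gas phase, with each barrier counted from the separated molecules, wherever nothing else is named. For the saddle point itself the calculation arrives at a barrier of 12.6 kcal/mol above the separated molecules, in electronic energy at B3LYP-D3(BJ)/def2-SVP in the gas phase. The step as a whole comes to a reaction energy of -32.5 kcal/mol between the separate, relaxed molecules of the two sides, in electronic energy at B3LYP-D3(BJ)/def2-SVP in the gas phase.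

What does a change of basis set alone give? The single points open with a barrier of 11.0 kcal/mol above the separated molecules, in electronic energy at B3LYP-D3(BJ)/6-31G(d)//B3LYP-D3(BJ)/def2-SVP in the gas phase. For the whole step, the same level yields a reaction energy of -34.2 kcal/mol between the separate, relaxed molecules of the two sides, in electronic energy at B3LYP-D3(BJ)/6-31G(d)//B3LYP-D3(BJ)/def2-SVP in the gas phase. From B3LYP-D3(BJ)/def2-SVP to B3LYP-D3(BJ)/6-31G(d)//B3LYP-D3(BJ)/def2-SVP the barrier, counted from the separated molecules, falls by 1.6 kcal/mol; both barriers are in electronic energy in the gas phase.

On that basis set, the level that omits the dispersion term gives a barrier of 19.7 kcal/mol above the separated molecules, in electronic energy at B3LYP/6-31G(d)//B3LYP-D3(BJ)/def2-SVP in the gas phase. Its counterpart for the whole step is a reaction energy of -25.3 kcal/mol between the separate, relaxed molecules of the two sides, in electronic energy at B3LYP/6-31G(d)//B3LYP-D3(BJ)/def2-SVP in the gas phase. From B3LYP-D3(BJ)/def2-SVP to B3LYP/6-31G(d)//B3LYP-D3(BJ)/def2-SVP the barrier, counted from the separated molecules, rises by 7.1 kcal/mol; both barriers are in electronic energy in the gas phase.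

And with another functional? On the original basis set, the next single point yields a barrier of 13.3 kcal/mol above the separated molecules, in electronic energy at PBE0-D3(BJ)/def2-SVP//B3LYP-D3(BJ)/def2-SVP in the gas phase. The two sides of the step then stand at a reaction energy of -39.9 kcal/mol between the separate, relaxed molecules of the two sides, in electronic energy at PBE0-D3(BJ)/def2-SVP//B3LYP-D3(BJ)/def2-SVP in the gas phase. From B3LYP-D3(BJ)/def2-SVP to PBE0-D3(BJ)/def2-SVP//B3LYP-D3(BJ)/def2-SVP the barrier, counted from the separated molecules, moves by 0.7 kcal/mol: the two values count as about the same; both barriers are in electronic energy in the gas phase.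

A further basis set with this second functional brings a barrier of 17.0 kcal/mol above the separated molecules, in electronic energy at PBE0-D3(BJ)/def2-TZVP//B3LYP-D3(BJ)/def2-SVP in the gas phase. The whole step there comes to a reaction energy of -34.1 kcal/mol between the separate, relaxed molecules of the two sides, in electronic energy at PBE0-D3(BJ)/def2-TZVP//B3LYP-D3(BJ)/def2-SVP in the gas phase. From B3LYP-D3(BJ)/def2-SVP to PBE0-D3(BJ)/def2-TZVP//B3LYP-D3(BJ)/def2-SVP the barrier, counted from the separated molecules, rises by 4.4 kcal/mol; both barriers are in electronic energy in the gas phase.

The series closes with a level that differs from the geometry's own in both functional and basis set, and it gives a barrier of 18.6 kcal/mol above the separated molecules, in electronic energy at ωB97X-D/6-311+G(d,p)//B3LYP-D3(BJ)/def2-SVP in the gas phase. For the whole step it yields a reaction energy of -35.9 kcal/mol between the separate, relaxed molecules of the two sides, in electronic energy at ωB97X-D/6-311+G(d,p)//B3LYP-D3(BJ)/def2-SVP in the gas phase. From B3LYP-D3(BJ)/def2-SVP to ωB97X-D/6-311+G(d,p)//B3LYP-D3(BJ)/def2-SVP the barrier, counted from the separated molecules, rises by 6.0 kcal/mol; both barriers are in electronic energy in the gas phase.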